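Which bonds have to be made and which have to change in `Cl[C:4](COC/[CH:5]=[CH:8]/[CH:7]=[CH2:6])=[CH2:9]>>Cl[C@@:4]12COC[C@@H:5]1[CH:8]=[CH:7][CH2:6][CH2:9]2`, and what barrier does this step carry?

The step drawn here, read from left to right, is an intramolecular Diels-Alder reaction.

C6-C9 and C4-C5 have to be made; these are the two new bonds. Nothing has to be cut outright, and the other changes are changes of bond order. C6-C7 drops to a single bond, C8-C5 drops to a single bond and C9-C4 drops to a single bond, while C7-C8 rises to a double bond.

The reactant is a single open-chain ether that holds both reacting parts. The diene runs C5, C8, C7, C6, with double bonds at C5-C8 and C6-C7 and a single bond at C7-C8. C6 is an unsubstituted methylene end. C5 carries one hydrogen and the chain to the oxygen, and its double bond to C8 is drawn trans. The alkene is C4-C9: C9 is a methylene end, and C4 bears chlorine and the chain. Three atoms link C5 to C4: a methylene group, the ether oxygen and a second methylene group.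

The product is bicyclic. A new six-membered carbon ring holds C4, C5, C8, C7, C6 and C9, with its one double bond at C7-C8. A new five-membered ring holds the oxygen, the two methylene groups of the chain, C4 and C5, and the two rings share C4-C5. C4 now bears chlorine and four bonds to heavy atoms, C5 keeps its one hydrogen, and both are drawn as defined stereocentres.

On geometries from B3LYP-D3(BJ)/def2-SVP throughout: electronic energies in the gas phase, with barriers from the reactant at its lowest located minimum.

This step's barrier reads 25.8 kcal/mol at B3LYP/def2-SVP and 20.2 kcal/mol at B3LYP-D3(BJ)/def2-SVP, a move by -5.6 kcal/mol.

The class's own record, 329 steps computed alike: a median move of -7.3 kcal/mol, eight of ten from -9.0 kcal/mol to -4.6 kcal/mol: this step lies inside that span.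

Add the class's median to a barrier at B3LYP/def2-SVP: in eight of ten or more of these steps the sum lay within 2.7 kcal/mol of the barrier at B3LYP-D3(BJ)/def2-SVP; on a next step of the class allow for as much.

For this step too the sum came within the allowance: 18.5 kcal/mol, 1.7 kcal/mol from its barrier at B3LYP-D3(BJ)/def2-SVP.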